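This case pairs an aryl azide with acrylamide: `FC(F)(F)c1ccc([N:4]=[N+:2]=[N-:5])cc1.NC(=O)[CH:6]=[CH2:7]>>NC(=O)[C@H:6]1[N:5]=[N:2][N:4](c2ccc(C(F)(F)F)cc2)[CH2:7]1`. On the azide side, N4 carries the aryl ring, and the trifluoromethyl group stands para to N4 on that ring. N4 is the one azide nitrogen bonded to carbon. N2 is the central nitrogen, with the formal plus charge, and N5 is the terminal nitrogen, with the formal minus charge and no substituent. On the alkene side, C6 carries one hydrogen and the amide group, attached through its carbonyl carbon, while C7 is the unsubstituted methylene end.

The product as drawn shows how the two partners are joined: N4 is bonded to C7 and N5 to C6. The aryl-bearing nitrogen therefore sits on the methylene end, and the terminal nitrogen sits on the amide-bearing carbon. Two bonds form in the same step, N4-C7 and N5-C6. N4-N2 drops to a single bond, and C7-C6 drops to a single bond. The drawing shows N5-N2 as a double bond on both sides of the arrow. The new five-membered ring runs C6, N5, N2, N4, C7, and the drawn product bears no formal charges. The aryl ring stays on N4 and the amide group stays on C6, which is a stereocentre as drawn. At the saddle point, the reacting atoms form a ring of five atoms, and the calculation describes the amide carbonyl group as s-cis to the reacting C7-C6 double bond.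

Each number in a solvent rests on single points at the gas-phase geometries, in electronic energy at B3LYP-D3(BJ)/def2-SVP, and is set against the gas phase; the barrier is counted from the complex of the two partners; up to 0.5 kcal/mol counts as about the same. The calculation finds for this addition a barrier of 18.6 kcal/mol in the gas phase. With the conductor-like model, acetonitrile lowers the barrier by 1.0 kcal/mol; toluene lowers it by 0.5 kcal/mol: the second counts as about the same as in the gas phase. With SMD, acetonitrile lowers the barrier by 1.9 kcal/mol; toluene lowers it by 1.6 kcal/mol. The two continuum models part most for toluene: SMD gives a barrier 1.1 kcal/mol lower than the conductor-like model. Charges are IAO charges. The labelled atoms are the three azide nitrogens N4, N2 and N5 and the two alkene carbons C6 and C7; at them N4-C7 and N5-C6 form, N4-N2 drops to a single bond, C7-C6 drops to a single bond, and N5-N2 is drawn double on both sides. Signs aside, the labelled atoms bear 0.26 e less charge at the transition state than at the reactant end of the path. Take 100 steps computed alike whose labelled atoms bear over 0.10 e less charge, signs aside, at the transition state: acetonitrile in the conductor-like model lowers the barrier in 31 of them, leaves it about the same in 36 and raises it in 33; this step is among the 31 with the lower barrier; in SMD acetonitrile lowers this step's barrier.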